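The azimine `C/[N:3]=[N+:2](\C)[N-:6]C(=O)C(F)(F)F` carries a methyl group on N3 and another on N2, and a trifluoroacetyl group on N6; as drawn, N2 bears the formal positive charge and N6 the formal negative charge. Its partner, the alkyne `N#CC[C:1]#[CH:4]`, has a hydrogen on the terminal carbon C4 and a cyanomethyl group on C1. In the product `C[N:3]1[N:2](C)[N:6](C(=O)C(F)(F)F)[C:1](CC#N)=[CH:4]1` all of these groups remain on the same atoms.

The step drawn here, read from left to right, is a 1,3-dipolar cycloaddition of an azimine to an alkyne.

Two bonds form, N3-C4 and N6-C1, and in the drawn product they close a five-membered ring of N3, N2, N6, C1 and C4. N3-N2 drops to a single bond, and C4-C1, drawn triple in the alkyne, is drawn double in the product. At the saddle point the reacting atoms form a ring of five atoms.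

The saddle point and the minima on both sides were optimised at B3LYP-D3(BJ)/def2-SVP, in the gas phase; each other level discussed here is a single point on those geometries. How high is the barrier at the level of the geometry? Which way does the number shift at each of the single points, and by how much? These questions concern this one saddle point alone.

For the energies that now enter, barriers are counted from the separated molecules; unless something else is named they are given in electronic energy, in the gas phase, at B3LYP-D3(BJ)/def2-SVP. Take the single points in turn, beginning with the shifts. In electronic energy in the gas phase, the change from B3LYP-D3(BJ)/def2-SVP to B3LYP/6-31G(d)//B3LYP-D3(BJ)/def2-SVP raises the barrier, counted from the separated molecules, by 8.9 kcal/mol. Then the other single point: in electronic energy in the gas phase, the change from B3LYP-D3(BJ)/def2-SVP to M06-2X/def2-TZVP//B3LYP-D3(BJ)/def2-SVP raises the barrier, counted from the separated molecules, by 8.3 kcal/mol.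

What remains is the height of the barrier itself. Keeping the structures of the saddle point and of the minima on both sides as B3LYP-D3(BJ)/def2-SVP gave them, the barrier in electronic energy above the separated molecules in the gas phase is 2.1 kcal/mol at B3LYP-D3(BJ)/def2-SVP, 11.1 kcal/mol at B3LYP/6-31G(d) and 10.4 kcal/mol at M06-2X/def2-TZVP.

Now the far end of the path, where the product stands against the separated starting molecules. How large is the energy of the whole step at each of the three levels? The geometry's own level has a reaction energy in electronic energy between the separate, relaxed molecules of the two sides at B3LYP-D3(BJ)/def2-SVP in the gas phase that comes to -68.2 kcal/mol. The first single point has a reaction energy in electronic energy between the separate, relaxed molecules of the two sides at B3LYP/6-31G(d)//B3LYP-D3(BJ)/def2-SVP in the gas phase that comes to -58.6 kcal/mol. The second single point has a reaction energy in electronic energy between the separate, relaxed molecules of the two sides at M06-2X/def2-TZVP//B3LYP-D3(BJ)/def2-SVP in the gas phase that comes to -62.0 kcal/mol.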